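`C/[N+:1]([CH2-:4])=[CH:7]/C#N.C[CH:8]=[CH2:2]>>C[N:1]1[CH2:4][CH2:2][C@H:8](C)[C@@H:7]1C#N`

`C/[N+:1]([CH2-:4])=[CH:7]/C#N.FC(F)(F)[CH:8]=[CH2:2]>>C[N:1]1[CH2:4][CH2:2][C@H:8](C(F)(F)F)[C@@H:7]1C#N`

The pair shown is made of two reactions of a single class: from left to right as drawn, a 1,3-dipolar cycloaddition of an azomethine ylide to an alkene each time.

Both reactions start from one azomethine ylide, whose nitrogen N1 carries the positive formal charge and is joined to C4, the methylene end with the negative formal charge, and by a double bond to C7, the carbon with the cyano group. The partner on the left-hand side is an alkene with the double bond C8-C2, in which C2 is a terminal methylene carbon. In the methyl member, C8 bears a methyl group; in the trifluoromethyl member, C8 bears a trifluoromethyl group. The right-hand side of each reaction is one neutral molecule with a saturated five-membered ring of one nitrogen and four carbons. Two bonds are new on that side: C7-C8 forms, and C4-C2 forms. The ring atoms in sequence are N1, C4, C2, C8 and C7. C8-C2 drops to a single bond. The double bond between the nitrogen and the cyano-bearing carbon is a single bond there too, and the two formal charges are gone. The changed group is the methyl or trifluoromethyl group. It stands on C8 on both sides, directly on an atom whose bonds change; on the right-hand side, C8 is a ring carbon between C2 and C7.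

Lower means more negative or less positive, and a lower member is named only where the two differ by more than 1.0 kcal/mol; both reaction energies are defined alike: the difference between the separate, relaxed molecules of the two sides, with the left-hand side subtracted; in the solvent model no structure is relaxed again: reactants and products stand as optimised in the gas phase; only the medium changes; the reaction energies stay electronic and at B3LYP-D3(BJ)/def2-SVP. Taken in the gas phase, the reaction energy is -56.7 kcal/mol in the methyl member's case and -57.2 kcal/mol in the trifluoromethyl member's: too close to call, the difference being 0.5 kcal/mol. The reaction energies in a conductor-like polarizable continuum model of acetonitrile are -51.9 kcal/mol (the methyl member) and -53.1 kcal/mol (the trifluoromethyl member): the trifluoromethyl member is lower in reaction energy by 1.2 kcal/mol. Run the trifluoromethyl member's reaction forwards and the methyl member's backwards, on paper: the energy of that exchange is the trifluoromethyl member's reaction energy less the methyl member's. On going from the gas phase to the conductor-like model of acetonitrile the reaction energy of the methyl member shifts by +4.8 kcal/mol, the one of the trifluoromethyl member by +4.1 kcal/mol; that takes the difference from -0.5 kcal/mol to -1.2 kcal/mol: a change of 0.7 kcal/mol. The count for this class covers 381 pairs built from 354 reactions: a reaction energy shifts by 4.3 kcal/mol in the median, a difference by 0.5 kcal/mol (sizes only); eight in ten differences change by 1.0 kcal/mol at most; a lower member can be named in the gas phase in 298 pairs: in the conductor-like model of acetonitrile the same member is lower in 280, the other in none, and the call is too close in 18; this pair was itself counted. If a further pair from the class is to be judged, the difference in the conductor-like model of acetonitrile can be put equal to the one in the gas phase, a rule that is off by 1.0 kcal/mol or less eight times out of ten; in 280 of the 298 ranked pairs the lower member stays the same; one reaction energy alone shifts by 4.3 kcal/mol in the median, at least double the 0.5 kcal/mol of a difference; the accuracy of the continuum model is not what these counts test. In this pair the difference changes by 0.7 kcal/mol, within the rule's 1.0 kcal/mol; in the gas phase no lower member can be named, while in the conductor-like model of acetonitrile the trifluoromethyl member lies lower.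

How often such an estimate holds was counted on some computed cases of the class; for further cases it may hold less often.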